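`C=[CH2:5].C=[C:1](C)[CH:6]=O`

C1 carries a methyl group and a methylene end, and it is bonded to C6, the carbon of the aldehyde group. C5 belongs to ethylene: it carries H5 and is double-bonded to the other methylene carbon. The reaction as drawn is `C=[CH2:5].C=[C:1](C)[CH:6]=O>>C=[CH:1]C.C=[CH:5][CH:6]=O`. C1-H5 forms, C6-C5 forms, C5-H5 breaks and C1-C6 breaks. The carbon-carbon double bond of each reactant stays in place, and the reacting atoms form a ring of four atoms at the transition state.

What would such an exchange cost, and how would it run? The forecaster reasoned that one transition state would need bonds breaking and forming around a small ring with poor orbital overlap, so the barrier should be very high.

The heavy atoms were expected to lead. C6-C5 should begin to form and C1-C6 should weaken with H5 still largely on C5. H5 would then move to C1 in a rapid second stage, so the path should run in two stages through one transition state.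

The forecaster reasoned that H5 would move as a unit between two carbons, so C5-H5 and C1-H5 should change together. The transition state should sit roughly midway between the two ends, since the heavy-atom bonds would be partly reorganized there and H5 would not yet have moved.

For the path itself, the level is B3LYP-D3(BJ)/def2-SVP in the gas phase and the energies are given in electronic energy, unless something else is named; a barrier is counted from the complex of the two partners. The bond orders are of Wiberg's kind, in the IAO basis. Watch C1, C5, C6 and H5: 2% into the stretch of the path in which the bonds change, the electronic energy at B3LYP-D3(BJ)/def2-SVP in the gas phase stands at 24.5 kcal/mol above the complex of the two partners; C1-H5 is 1.99 Å long (bond order 0.02), C6-C5 is 2.32 Å long (0.06), C5-H5 is 1.08 Å long (0.89), C1-C6 is 1.54 Å long (0.97).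

Where does the transition state lie? The transition state comes at 49% of the stretch of the path in which the bonds change. Around the ring of C1, C5, C6 and H5, 49% into the stretch of the path in which the bonds change, the electronic energy at B3LYP-D3(BJ)/def2-SVP in the gas phase stands at 83.1 kcal/mol above the complex of the two partners; C1-H5 is 1.43 Å long (bond order 0.28), C6-C5 is 1.80 Å long (0.56), C5-H5 is 1.39 Å long (0.31), C1-C6 is 1.83 Å long (0.54). The guess that H5 would not yet have moved at the transition state does not hold: H5 is already about halfway from C5 to C1. The blind forecast that the transition state would be central holds: judged by how far the bond changes have come at the transition state, 50% on average (under 40% early, over 60% late), the transition state is central; the per cent of the stretch says where it lies on the way, which is another measure.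

How high is that saddle point? The calculation gives a barrier in electronic energy above the complex of the two partners at ωB97M-V/def2-TZVP//B3LYP-D3(BJ)/def2-SVP in the gas phase that comes to 85.4 kcal/mol. Beside it stands a barrier in electronic energy above the complex of the two partners at B3LYP-D3(BJ)/def2-SVP in the gas phase that comes to 83.1 kcal/mol. As to the height, the blind forecast of 62.0 kcal/mol for the barrier in electronic energy above the complex of the two partners at B3LYP-D3(BJ)/def2-SVP in the gas phase was 21.1 kcal/mol too low.

And the shape of the path? The blind forecast that the path would run in two stages does not hold: along the path the bonds change in one stage.

What happens at H5 and at C6? At H5, C5-H5 reaches half of its change at 45% of the stretch of the path in which the bonds change, and C1-H5 reaches half of its change at 55% of that stretch. At C6, C6-C5 reaches half of its change at 48% of that stretch, and C1-C6 reaches half of its change at 50% of that stretch. For the sequence, the blind forecast that the two bonds would change together along the path is one that the numbers lean against: they put C5-H5 ahead of C1-H5, though not by enough on every measure for a firm call.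

Turn again to C1-H5 and C6-C5: 98% into the stretch of the path in which the bonds change, the electronic energy at B3LYP-D3(BJ)/def2-SVP in the gas phase stands at 24.4 kcal/mol above the complex of the two partners; C1-H5 is 1.07 Å long (bond order 0.87), C6-C5 is 1.51 Å long (0.99), C5-H5 is 1.93 Å long (0.02), C1-C6 is 2.34 Å long (0.07). At 98% of that stretch the path is not yet at its end: the energy there lies 22.0 kcal/mol above the minimum at the product end of the path. The step comes to a reaction energy of 2.4 kcal/mol in electronic energy between the minima at the two ends of the path at B3LYP-D3(BJ)/def2-SVP in the gas phase.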